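How do I think through this step, `C[N-:4][N+:1]#[C:9]c1ccccc1.FC(F)(F)[N:6]=[CH2:8]>>C[N:4]1[N:1]=[C:9](c2ccccc2)[N:6](C(F)(F)F)[CH2:8]1`, from the structures to the barrier?

Start with the bonds. C9-N6 and N4-C8 have to form, and those are the two new bonds in the drawing. Three atoms of one molecule and two of the other then make up a ring: N4, N1, C9, N6 and C8, five atoms in all. Look next at what changes among the bonds already there. C9-N1 is a triple bond on the left and a double bond on the right, and N6-C8 drops to a single bond.

The step drawn here, read from left to right, is a 1,3-dipolar cycloaddition of a nitrile imine to an imine.

Partner A is `C[N-:4][N+:1]#[C:9]c1ccccc1`, which bears N1, N4 and C9, and partner B is `[CH2:8]=[N:6]C(F)(F)F`, which bears N6 and C8.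

Now read the groups. In partner A, a methyl group sits on N4 and a phenyl ring on C9, while N4 carries the formal negative charge and N1 the formal positive one. In partner B, the trifluoromethyl group sits on N6, and C8 is a methylene end.

That leaves four questions for us. How far apart are the reacting ends at the saddle point? Do the two new bonds grow at one pace? Which partner gives electrons? How high is the climb, and where does the step end?

Begin with the geometry. The optimised structure has C9-N6 at 2.41 Å and N4-C8 at 2.13 Å at the transition state. For comparison, the finished ring has C9-N6 at 1.44 Å at the product end of the path and N4-C8 at 1.46 Å.

Lengths need a companion measure. The bond orders are of Wiberg's kind, in the IAO basis and the charges are IAO charges, at B3LYP-D3(BJ)/def2-SVP. On that measure, the saddle point has a bond order of 0.17 for C9-N6 at the transition state and a bond order of 0.33 for N4-C8. The bonds inherited from the partners stand at a bond order of 2.14 for C9-N1, a bond order of 1.59 for N6-C8 and a bond order of 1.37 for N4-N1.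

Put the new bonds on a scale from start to finish. C9-N6 has made 16% of its change in bond order, and N4-C8 has made 30% of its change in bond order. The two forming bonds have made 23% of their change in bond order on average, and the calculation assigns a synchronicity of 0.70 at the transition state. As for its place on the path, the saddle point is early.

Which partner gives electrons? Compare the frontier orbitals across the pair: the gap from the HOMO of partner B to the LUMO of partner A at B3LYP-D3(BJ)/def2-SVP, 6.9 eV, is larger than the gap from the HOMO of partner A to the LUMO of partner B at B3LYP-D3(BJ)/def2-SVP, 4.1 eV. Then look at one nitrogen on each side. Partner A holds a charge of -0.31 e on N4 at the reactant end of the path, then a charge of -0.22 e on N4 at the transition state. Partner B holds a charge of -0.33 e on N6 at the reactant end of the path, then a charge of -0.38 e on N6 at the transition state.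

Now for the climb itself. Barriers are counted from the complex of the two partners; unless something else is named they are given in free energy (harmonic, 1 atm), in the gas phase, at ωB97M-V/def2-TZVP//B3LYP-D3(BJ)/def2-SVP. The calculation gives a barrier of 6.0 kcal/mol in free energy (harmonic, 1 atm) above the complex of the two partners at ωB97M-V/def2-TZVP//B3LYP-D3(BJ)/def2-SVP in the gas phase.

And the end of the step? The ring closes with a reaction energy of -50.5 kcal/mol in free energy (harmonic, 1 atm) between the minima at the two ends of the path at ωB97M-V/def2-TZVP//B3LYP-D3(BJ)/def2-SVP in the gas phase.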